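`C[C:7](C[CH:6]([C:8](C)=O)[NH2:2])=[O:4]`

Bonds to make: C8-C7 and O4-H2; bonds to break: C6-C8 and N2-H2, all in `C[C:7](C[CH:6]([C:8](C)=O)[NH2:2])=[O:4]>>[H]/[N:2]=[CH:6]/C[C:7](C)([OH:4])[C:8](C)=O`.

A class here gathers steps in which the same bonds change; in this step a carbon-carbon bond forms, a hydrogen-oxygen bond forms, a carbon-carbon bond breaks, a hydrogen-nitrogen bond breaks, a carbon-nitrogen single bond becomes a double bond and a carbon-oxygen double bond becomes a single bond; its fellow members are steps that start from one molecule, from a public data set, recomputed here. Of a structure only the changing bonds, and which of them have an atom in common, decide on membership; 10 non-hydrogen atoms is the largest member's size.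

The reactant, `C[C:7](=[O:4])C[CH:6]([NH2:2])[C:8](C)=O`, is an open-chain diketone that also carries a primary amine. C6 bears the amine nitrogen N2, the carbonyl carbon C8, one hydrogen and a methylene group. That methylene links C6 to C7, the second ketone carbon, which carries a methyl group and the carbonyl oxygen O4. C8 has a methyl group and a carbonyl oxygen of its own, making it the carbon of an acetyl group on C6. H2 is one of the two hydrogens on N2.

Read off the labels, the acetyl group passes from C6 to C7, and H2 passes from N2 to O4. C6-N2 rises to a double bond, and C7-O4 drops to a single bond. At the saddle point the reacting atoms form a ring of six atoms: C6, C8, C7, O4, H2 and N2.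

New in the product, `[H]/[N:2]=[CH:6]/C[C:7](C)([OH:4])[C:8](C)=O`, is an imine: N2 bears a single hydrogen and is double-bonded to C6. C7 now bears a hydroxyl group and the acetyl group beside its methyl and methylene groups.

Gas phase, electronic energies, barriers from the minimum at the reactant end of the path; the geometries come from B3LYP-D3(BJ)/def2-SVP. At M06-2X/def2-TZVP this step's barrier is 63.9 kcal/mol, at ωB97M-V/def2-TZVP 64.3 kcal/mol: a move by +0.4 kcal/mol. The class's own record, 60 steps computed alike: a median move of +0.2 kcal/mol, eight of ten from -0.9 kcal/mol to +2.9 kcal/mol: this step lies inside that span. In the median the class hardly moves, by +0.2 kcal/mol: what matters is the allowance; for a next step of this class computed alike, add the class's median to its barrier at M06-2X/def2-TZVP and allow 2.7 kcal/mol either way for the barrier at ωB97M-V/def2-TZVP: the sum lay that near in eight of ten or more of the steps counted. 0.4 kcal/mol is this step's miss with nothing added, 0.2 kcal/mol its miss with the median added (63.9 kcal/mol gives 64.1 kcal/mol, against 64.3 kcal/mol at ωB97M-V/def2-TZVP); the second is within the allowance. This step belongs to the 60 steps counted.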